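In `CO[C:6](=O)[CH-:3]S(C)(=O)=O.C=C(CC)[CH:1]=[O:7]>>C=C(CC)[C@H:1]([C@H:3](S(C)(=O)=O)[C:6](=O)OC)[O-:7]` one bond has to be made, C3-C1, and none has to be broken as drawn; C1-O7 drops to a single bond. C3 carries the negative charge and stands between the ester group and the methylsulfonyl group. C1 is the aldehyde carbon, joined to O7 and to the carbon that bears the methylene end and the ethyl group. In the product the negative charge stands on O7, and C1 and C3 are both stereocentres. As drawn, from left to right, this step is a 1,2-addition of a nucleophile to the carbonyl group of an unsaturated carbonyl compound.

The structures leave several things open. How high does the saddle point of this step lie, and from which starting point is that height counted? What do other levels of theory give on the same geometries? And where does the path end, measured from where it starts?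

For the numbers that follow, barriers are counted from the separated molecules; unless something else is named they are given in electronic energy, in a conductor-like polarizable continuum model of dimethyl sulfoxide, at ωB97M-V/def2-TZVP//B3LYP-D3(BJ)/ma-def2-SVP (with p functions on hydrogen); the geometries were optimised in that medium too. The way from the two reactants to the saddle point costs a 6.2 kcal/mol barrier in electronic energy above the separated molecules at ωB97M-V/def2-TZVP//B3LYP-D3(BJ)/ma-def2-SVP (with p functions on hydrogen) in a conductor-like polarizable continuum model of dimethyl sulfoxide. The anion and the carbonyl compound also form a complex, a minimum at the reactant end of the path and a starting point of its own. The same saddle point carries a 7.5 kcal/mol barrier in electronic energy above the complex of the two partners at ωB97M-V/def2-TZVP//B3LYP-D3(BJ)/ma-def2-SVP (with p functions on hydrogen) in a conductor-like polarizable continuum model of dimethyl sulfoxide.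

How far apart do the two zeros lie at the level of the geometries? Counted from the complex of the two partners the barrier in electronic energy at B3LYP-D3(BJ)/ma-def2-SVP (with p functions on hydrogen) in a conductor-like polarizable continuum model of dimethyl sulfoxide is 3.1 kcal/mol higher than counted from the separated molecules. One caution: in a basis of this size each partner borrows the other's basis functions once the two are close, which lowers the complex and the transition state by a few kcal/mol against the separated molecules (basis-set superposition).

What do the other levels give for the count from the separated molecules? On the geometries optimised at B3LYP-D3(BJ)/ma-def2-SVP (with p functions on hydrogen), the saddle point's and those of the minima on both sides, the barrier in electronic energy above the separated molecules in a conductor-like polarizable continuum model of dimethyl sulfoxide comes to 3.8 kcal/mol at B3LYP-D3(BJ)/ma-def2-SVP (with p functions on hydrogen), 6.7 kcal/mol at M06-2X/def2-TZVP, 7.9 kcal/mol at ωB97X-D/def2-TZVP and 6.2 kcal/mol at ωB97M-V/def2-TZVP.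

Where does the path lead, once the new bond stands and O7 carries the charge? The step has a reaction energy in electronic energy between the minima at the two ends of the path at B3LYP-D3(BJ)/ma-def2-SVP (with p functions on hydrogen) in a conductor-like polarizable continuum model of dimethyl sulfoxide that comes to 2.8 kcal/mol. It also has a reaction energy in electronic energy between the minima at the two ends of the path at ωB97M-V/def2-TZVP//B3LYP-D3(BJ)/ma-def2-SVP (with p functions on hydrogen) in a conductor-like polarizable continuum model of dimethyl sulfoxide that comes to 1.2 kcal/mol.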